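`[CH3:3][OH:9].FC(F)[C:4](c1ccccn1)=[O:6]>>[CH2:3]=[O:9].FC(F)[C@@H:4](c1ccccn1)[OH:6]`

`[CH3:3][OH:9].FC(F)[C:4](C1CCC1)=[O:6]>>[CH2:3]=[O:9].FC(F)[C@H:4](C1CCC1)[OH:6]`

Read from left to right, both reactions drawn here are of one class: each is an uncatalysed transfer of two hydrogens from an alcohol to a carbonyl group.

Both reactions share one alcohol, methanol, whose carbon C3 carries H3 and whose oxygen O9 carries H9. Both ketones share a carbonyl group of carbon C4 and oxygen O6, with a difluoromethyl group on C4. In each member two bonds form and two break. H3 passes from C3 to C4: the H3-C4 bond forms and the H3-C3 bond breaks. H9 passes from O9 to O6: the H9-O6 bond forms and the O9-H9 bond breaks. C3-O9 rises to a double bond, and C4-O6 drops to a single bond. The one group that is changed stands directly on C4, an atom that gains a bond. In the 2-pyridyl member it is a six-membered pyridine ring, joined to C4 through the ring carbon next to the ring nitrogen. In the cyclobutyl member it is a saturated ring of four carbons, joined to C4 through one of them. Each member gives formaldehyde, made up of C3 and O9 with their remaining hydrogens, and a secondary alcohol in which C4 bears the former H3, the hydroxyl oxygen O6 with the former H9, the difluoromethyl group and the ring.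

Either member's barrier starts from the separated molecules; at 1.0 kcal/mol or less a gap counts as too close to call; the barriers are told in electronic energy, all of them at B3LYP-D3(BJ)/def2-SVP; the geometries come from the gas phase for both media.

In the gas phase one finds a barrier of 21.1 kcal/mol for the 2-pyridyl member and of 19.3 kcal/mol for the cyclobutyl member; between the two lies a gap of 1.8 kcal/mol, the cyclobutyl member being the lower.

In a conductor-like polarizable continuum model of toluene, the 2-pyridyl member has a barrier of 22.6 kcal/mol and the cyclobutyl member one of 20.5 kcal/mol; the gap is 2.1 kcal/mol, and the lower barrier is the cyclobutyl member's.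

The change from the gas phase to the conductor-like model of toluene moves the 2-pyridyl member's barrier by +1.5 kcal/mol and the cyclobutyl member's by +1.2 kcal/mol; the cyclobutyl member's barrier less the 2-pyridyl member's makes a gap of -1.8 kcal/mol before the change and of -2.1 kcal/mol after, a move of 0.3 kcal/mol.

For the 250 pairs counted in this class, which 226 reactions make up, by size, the median move is 1.4 kcal/mol for a barrier and 0.2 kcal/mol for a gap, and eight gaps of ten move by 0.5 kcal/mol or less; of the 136 pairs whose gap is called in the gas phase, the order is kept in the conductor-like model of toluene by 121, turned round by none and too close to call for 15; the count holds this pair too.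

When a further pair of the class is taken up, the gap in the conductor-like model of toluene is estimated as the gap in the gas phase, plus or minus 0.5 kcal/mol in eight cases of ten; a barrier by itself moves by 1.4 kcal/mol in the median, at least twice as far as a gap (0.2 kcal/mol); these numbers are on the change of medium alone, not on how true the continuum model is.

This pair's gap moves by 0.3 kcal/mol, within the 0.5 kcal/mol that eight of ten keep; the order of the two holds, with the cyclobutyl member the lower in the gas phase as in the conductor-like model of toluene.

How often such an estimate holds was counted on some computed cases of the class; for further cases it may hold less often.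

B3LYP-D3(BJ)/def2-SVP puts the gas-phase barriers too low: on the same geometries ωB97M-V/def2-TZVP gives 30.2 kcal/mol for the 2-pyridyl member and 28.8 kcal/mol for the cyclobutyl member.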